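At the reactant end of the path, before any bond has started to change, the two partners are joined by no bond at all. The step as drawn is `Fc1c(F)c(F)c([C:6]#[N+:4][S-:2])c(F)c1F.C[C:7]#[C:8]C=O>>C[c:7]1[s:2][n:4][c:6](-c2c(F)c(F)c(F)c(F)c2F)[c:8]1C=O`. The step drawn here, read from left to right, is a 1,3-dipolar cycloaddition of a nitrile sulfide to an alkyne.

The nitrile sulfide, `Fc1c(F)c(F)c([C:6]#[N+:4][S-:2])c(F)c1F`, holds a chain of three atoms, C6, N4 and S2. C6 is triply bonded to N4, N4 carries the formal positive charge, and S2, bonded to N4 alone, carries the formal negative charge. The group on C6 is a pentafluorophenyl ring: one carbon of a benzene ring is bonded directly to C6, and each of the other five carbons carries a fluorine atom. The two ring carbons next to the point of attachment therefore both bear fluorine. S2 carries no substituent.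

The alkyne, `C[C:7]#[C:8]C=O`, is an aldehyde with a chain of four carbon atoms. C7 and C8 are joined by the triple bond. C7 bears a methyl group, and C8 bears a formyl group, whose carbon is bonded directly to C8. The two ends of the triple bond therefore carry different groups.

Each end of the three-atom chain meets one end of the triple bond, and two bonds form. C6-C8 forms between the carbon bearing the fluorinated ring and the carbon bearing the formyl group. S2-C7 forms between the sulfur and the carbon bearing the methyl group. No bond is lost: N4 remains bonded to both C6 and S2, and C7 remains bonded to C8. C6-N4 and C8-C7, each triple as drawn in the reactants, stand as ring bonds in the product, and the formal charges on N4 and S2 are absent from it.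

The product, `C[c:7]1[s:2][n:4][c:6](-c2c(F)c(F)c(F)c(F)c2F)[c:8]1C=O`, is an isothiazole, a five-membered ring of three carbon atoms, one nitrogen atom and one sulfur atom, with the sulfur and nitrogen bonded to each other. Read around the ring, the sequence runs from S2 to N4, C6, C8 and C7, and back to S2. The pentafluorophenyl ring is on C6, the formyl group on C8 and the methyl group on C7, while S2 and N4 bear no substituent. The formyl group and the fluorinated ring thus stand on neighbouring ring carbons, and the methyl group stands on the ring carbon bonded to sulfur.

At B3LYP-D3(BJ)/def2-SVP in the gas phase: electronic energies, counted from the complex of the two partners; a bond's progress is the share made of its change in Wiberg bond order between the path's two ends. This step's barrier is 16.0 kcal/mol and its reaction energy -68.5 kcal/mol. At the saddle point C6-C8 measures 2.38 Å (bond order 0.19) and S2-C7 measures 2.55 Å (bond order 0.30). The 205 steps of its class, computed alike, have a median of 18% for how far the two forming bonds have come at the saddle point, and eight of ten lie between 16% and 20%; here it is 20% on the mean: this step lies at the upper edge of that span, within a point of its end. These steps split at their median reaction energy, -75.4 kcal/mol: the more downhill half has its saddle points at a median of 17%, the other half at 19%: in this class the bonds have come less far at the saddle points of the more downhill steps; this step is of the less downhill half. Its class beside two others computed alike, in the order of their median reaction energies; each gives that median and the median of how far the bonds have come at the saddle points: this step's class, 205 steps: -75.4 kcal/mol, 18%; a [2+2] cycloaddition of a ketene with an alkene to a cyclobutanone, 53 steps: -28.4 kcal/mol, 41%; a Chugaev elimination, 42 steps: +2.6 kcal/mol, 45%. In this step's class the bonds have come within 2 points of the class's median in eight of ten or more of the steps: so much to allow for on a next step of the class; less far the more downhill that next step is. B3LYP-D3(BJ)/def2-SVP puts this step's reaction energy too high: on the same geometries ωB97M-V/def2-TZVP gives -80.2 kcal/mol. At ωB97M-V/def2-TZVP the median reaction energy for this step's class would be about -83 kcal/mol in place of -75.4 kcal/mol.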